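What sits on the atoms that react? Start from the drawing: `C[N+:4](=[CH2:3])[N-:2]C(=O)C(F)(F)F.CC[C:5]#[CH:9]>>CC[C:5]1=[CH:9][CH2:3][N:4](C)[N:2]1C(=O)C(F)(F)F`. N4 carries a methyl group and a formal positive charge, and it stands between C3, a methylene end, and N2. N2 carries a formal negative charge and the trifluoroacetyl group. On the other partner, C9 bears one hydrogen and C5 bears the ethyl group. C3-C9 forms and N2-C5 forms, while C3-N4 drops to a single bond. C9-C5 is drawn triple on the left and double on the right. The drawn product holds a five-membered ring. As drawn, from left to right, this step is a 1,3-dipolar cycloaddition of an azomethine imine to an alkyne.

What should such a pair do? The forecaster reasoned that the trifluoroacetyl group would stabilise the dipole and make it less reactive. The forecaster judged the alkyne a mediocre partner, since it carries only an alkyl group. It concluded that both points would push the barrier up. It reasoned that a triple bond and a delocalised dipole going over into a ring with two new sigma bonds should release a lot of energy. The forecaster expected some of that to be given back, since the acyl group on N2 would lose stabilisation in the product.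

A number needs its terms fixed first: unless the sentence names something else, read every energy as electronic energy at ωB97M-V/def2-TZVP on geometries from B3LYP-D3(BJ)/def2-SVP in the gas phase and every barrier as measured from the separated molecules. So how high is the saddle point? The calculation gives a barrier of 10.4 kcal/mol in electronic energy above the separated molecules at ωB97M-V/def2-TZVP//B3LYP-D3(BJ)/def2-SVP in the gas phase. The blind forecast of 18.0 kcal/mol for the barrier in electronic energy above the separated molecules at ωB97M-V/def2-TZVP//B3LYP-D3(BJ)/def2-SVP in the gas phase came out 7.6 kcal/mol too high.

A sceptic asks next where that count begins. Can it begin anywhere else? The two partners also form a complex at the reactant end of the path. From that minimum the calculation finds a barrier of 16.2 kcal/mol in electronic energy above the complex of the two partners at ωB97M-V/def2-TZVP//B3LYP-D3(BJ)/def2-SVP in the gas phase. How far apart do the two zeros lie? Counted from the complex of the two partners the barrier in electronic energy at B3LYP-D3(BJ)/def2-SVP in the gas phase is 8.0 kcal/mol higher than counted from the separated molecules. The depth of the complex is no sharp number here: in a double-zeta basis close partners borrow each other's basis functions, and that lowers both the complex and the transition state by a few kcal/mol against the separated molecules.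

What becomes of the barrier when the method changes and the geometries stay? Side by side, the barrier in electronic energy above the separated molecules in the gas phase, always with the saddle point and the minima on both sides as optimised at B3LYP-D3(BJ)/def2-SVP, comes to 4.5 kcal/mol at B3LYP-D3(BJ)/def2-SVP, 11.2 kcal/mol at M06-2X/def2-TZVP, 7.6 kcal/mol at ωB97X-D/def2-SVP, 11.3 kcal/mol at ωB97X-D/def2-TZVP and 10.4 kcal/mol at ωB97M-V/def2-TZVP. How big is each step away from the method that made the geometries? To begin with, in electronic energy in the gas phase, the change from B3LYP-D3(BJ)/def2-SVP to ωB97X-D/def2-SVP//B3LYP-D3(BJ)/def2-SVP raises the barrier, counted from the separated molecules, by 3.1 kcal/mol. Next, in electronic energy in the gas phase, the change from B3LYP-D3(BJ)/def2-SVP to ωB97X-D/def2-TZVP//B3LYP-D3(BJ)/def2-SVP raises the barrier, counted from the separated molecules, by 6.8 kcal/mol. And finally, in electronic energy in the gas phase, the change from B3LYP-D3(BJ)/def2-SVP to M06-2X/def2-TZVP//B3LYP-D3(BJ)/def2-SVP raises the barrier, counted from the separated molecules, by 6.7 kcal/mol.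

One question remains: where does the step lead? The calculation finds a -60.1 kcal/mol reaction energy in electronic energy between the separate, relaxed molecules of the two sides at ωB97M-V/def2-TZVP//B3LYP-D3(BJ)/def2-SVP in the gas phase. The blind forecast of -50.0 kcal/mol for the reaction energy in electronic energy between the separate, relaxed molecules of the two sides at ωB97M-V/def2-TZVP//B3LYP-D3(BJ)/def2-SVP in the gas phase came out 10.1 kcal/mol too high. The path has a -48.2 kcal/mol reaction energy in electronic energy between the minima at the two ends of the path at ωB97M-V/def2-TZVP//B3LYP-D3(BJ)/def2-SVP in the gas phase. The geometry's own method returns a -48.5 kcal/mol reaction energy in electronic energy between the minima at the two ends of the path at B3LYP-D3(BJ)/def2-SVP in the gas phase.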